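`FC(F)(F)[C:7](/[CH:1]=[CH:8]\[CH:3]=[CH2:9])=[CH2:2]>>FC(F)(F)[C:7]1=[CH:1][CH:8]=[CH:3][CH2:9][CH2:2]1`

`Cl[C:7](/[CH:1]=[CH:8]\[CH:3]=[CH2:9])=[CH2:2]>>Cl[C:7]1=[CH:1][CH:8]=[CH:3][CH2:9][CH2:2]1`

One class holds both reactions shown: taken from left to right as drawn, either one is a 6 pi electrocyclic ring closure.

The carbon skeleton is common to both reactions: one molecule stands on each side, and the same six carbons carry the change. On the left-hand side of the trifluoromethyl member and of the chloro member, these six form an open chain, C2, C7, C1, C8, C3, C9 in that order, with three double bonds and a methylene end at C2 and at C9. On the right-hand side of each stands a six-membered ring with two double bonds. The right-hand side has one bond that the left-hand side lacks: C9-C2 forms, joining the two methylene ends and closing the ring. The double bonds C7-C2, C8-C1 and C9-C3 are gone, and each drops to a single bond. C1-C7 and C3-C8 each rises to a double bond. One group is changed: the trifluoromethyl member has a trifluoromethyl group where the chloro member has a chlorine atom. On both sides that group sits on C7, an atom whose own bonds change. C7 is joined to C2, one end of the new bond.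

For both members the reaction energy is taken between the reactant and the product, each at its lowest located minimum, right-hand side less left-hand side; lower means more negative or less positive, and a lower member is named only where the two differ by more than 1.0 kcal/mol; structures are not part of the comparison: reactants and products are the gas-phase ones in both media; the four reaction energies are electronic energies, computed at B3LYP-D3(BJ)/def2-SVP.

The trifluoromethyl member has a reaction energy of -23.1 kcal/mol in the gas phase, the chloro member one of -20.6 kcal/mol; the two differ by 2.5 kcal/mol, with the trifluoromethyl member the lower.

In a conductor-like polarizable continuum model of acetonitrile the trifluoromethyl member shows a reaction energy of -22.7 kcal/mol, the chloro member one of -20.1 kcal/mol; the trifluoromethyl member's reaction energy is the lower of the two, by 2.6 kcal/mol.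

The difference, the chloro member's reaction energy less the trifluoromethyl member's, is what a formal exchange would cost or give: the chloro member's reaction forwards together with the trifluoromethyl member's backwards.

The trifluoromethyl member's reaction energy shifts by +0.4 kcal/mol between the gas phase and the conductor-like model of acetonitrile; the chloro member's shifts by +0.5 kcal/mol; the difference reads +2.5 kcal/mol in the gas phase and +2.6 kcal/mol in the conductor-like model of acetonitrile and so changes by 0.1 kcal/mol.

For this class the count runs over 108 pairs, which draw on 88 reactions: 0.2 kcal/mol is the median size of a difference's change, 0.4 kcal/mol that of a reaction energy's shift; in eight pairs out of ten the change is 0.6 kcal/mol or less; a lower member can be named in the gas phase in 81 pairs: in the conductor-like model of acetonitrile the same member is lower in 73, the other in none, and the call is too close in 8; this pair is part of that count.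

Given a further pair from this class, the difference in the conductor-like model of acetonitrile can be put equal to the one in the gas phase, a rule that is off by 0.6 kcal/mol or less eight times out of ten; the lower member stays the lower in 73 of 81 pairs that can be ranked; one reaction energy alone shifts by 0.4 kcal/mol in the median, at least double the 0.2 kcal/mol of a difference; whether the continuum model is right in itself, these counts do not say.

For this pair the rule is off by 0.1 kcal/mol, a miss within the 0.6 kcal/mol that covers eight pairs in ten; in the gas phase as in the conductor-like model of acetonitrile, the lower reaction energy belongs to the trifluoromethyl member.

How often such an estimate holds was counted on some computed cases of the class; for further cases it may hold less often.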